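What is the barrier of the step `N#C[C:5]1=[CH:9]C[CH:4]=[CH:1]1.C[C:2](C1CC1)=[S:3]>>C[C@:2]1(C2CC2)[C@H:4]2C[C@H:9]([C:5](C#N)=[CH:1]2)[S:3]1`, and how many numbers can that one saddle point carry?

The answer starts at the bonds: C4-C2 forms, C9-S3 forms, C2-S3 drops to a single bond, C4-C1 drops to a single bond, C5-C9 drops to a single bond, and C1-C5 rises to a double bond. C4 and C9 are the ends of the diene unit in the five-membered ring of `N#C[C:5]1=[CH:9]C[CH:4]=[CH:1]1`, joined through a methylene carbon, and C5 carries the cyano group. In `C[C:2](=[S:3])C1CC1`, C2 carries a methyl group and a cyclopropyl group. The step drawn here, read from left to right, is a hetero-Diels-Alder reaction of a diene with a thiocarbonyl compound. The reacting atoms form a ring of six atoms at the transition state, and its shape is exo, with cyclopropyl as the reference group. The product `C[C@@:2]1(C2CC2)[S:3][C@@H:9]2C[C@H:4]1[CH:1]=[C:5]2C#N` keeps the cyano group on C5, now at the double bond C1-C5.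

Three things are open. How high does the saddle point stand above the separated molecules? How far does that figure move when only the level of theory changes on the same geometries? And how does it respond to a continuum medium?

Energies need a convention: energies are given in electronic energy at ωB97M-V/def2-TZVP//B3LYP-D3(BJ)/def2-SVP in the gas phase and a barrier is counted from the separated molecules, unless something else is named. Under it the step has a barrier that comes to 11.7 kcal/mol above the separated molecules, in electronic energy at ωB97M-V/def2-TZVP//B3LYP-D3(BJ)/def2-SVP in the gas phase.

Now the same geometries at other levels: the barrier in electronic energy above the separated molecules in the gas phase, always with the saddle point and the minima on both sides as optimised at B3LYP-D3(BJ)/def2-SVP, comes to 6.3 kcal/mol at B3LYP-D3(BJ)/def2-SVP, 9.6 kcal/mol at M06-2X/6-311+G(d,p), 4.0 kcal/mol at PBE0-D3(BJ)/def2-SVP, 13.0 kcal/mol at ωB97X-D/6-311+G(d,p) and 11.7 kcal/mol at ωB97M-V/def2-TZVP. Each figure can also be read as a shift. For the first comparison, going from B3LYP-D3(BJ)/def2-SVP to M06-2X/6-311+G(d,p)//B3LYP-D3(BJ)/def2-SVP, in electronic energy in the gas phase, raises the barrier, counted from the separated molecules, by 3.3 kcal/mol. For the second, going from B3LYP-D3(BJ)/def2-SVP to PBE0-D3(BJ)/def2-SVP//B3LYP-D3(BJ)/def2-SVP, in electronic energy in the gas phase, lowers the barrier, counted from the separated molecules, by 2.3 kcal/mol. For the third, going from B3LYP-D3(BJ)/def2-SVP to ωB97X-D/6-311+G(d,p)//B3LYP-D3(BJ)/def2-SVP, in electronic energy in the gas phase, raises the barrier, counted from the separated molecules, by 6.7 kcal/mol.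

Last comes the third question. At B3LYP-D3(BJ)/def2-SVP, in electronic energy, a conductor-like polarizable continuum model of acetonitrile in place of the gas phase raises the barrier, counted from the separated molecules, by 1.1 kcal/mol, and at B3LYP-D3(BJ)/def2-SVP, in electronic energy, the SMD (solvation model based on density) continuum model of acetonitrile in place of the gas phase raises the barrier, counted from the separated molecules, by 2.2 kcal/mol. The second solvent gives a pair of its own: at B3LYP-D3(BJ)/def2-SVP, in electronic energy, a conductor-like polarizable continuum model of toluene in place of the gas phase moves the barrier, counted from the separated molecules, by 0.6 kcal/mol: the two values count as about the same, and at B3LYP-D3(BJ)/def2-SVP, in electronic energy, the SMD (solvation model based on density) continuum model of toluene in place of the gas phase raises the barrier, counted from the separated molecules, by 2.4 kcal/mol.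

Where does the step lead? The path has a reaction energy that comes to -15.2 kcal/mol between the minima at the two ends of the path, in electronic energy at B3LYP-D3(BJ)/def2-SVP in the gas phase. The step has a reaction energy that comes to -19.6 kcal/mol between the minima at the two ends of the path, in electronic energy at ωB97M-V/def2-TZVP//B3LYP-D3(BJ)/def2-SVP in the gas phase.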